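In the alcohol `FC(F)[CH2:8][OH:3]` the carbon C8 carries a difluoromethyl group, the hydrogen H8 and the oxygen O3 with its hydrogen H3. In the imine `C/[N:9]=[CH:1]/c1cccc(Cl)c1` a methyl group sits on N9 and a meta-chlorophenyl ring sits on C1. The full step as drawn, with its labels, is `FC(F)[CH2:8][OH:3].C/[N:9]=[CH:1]/c1cccc(Cl)c1>>FC(F)[CH:8]=[O:3].C[NH:9][CH2:1]c1cccc(Cl)c1`. The step drawn here, read from left to right, is an uncatalysed transfer of two hydrogens from an alcohol to an imine.

The drawing fixes what has to change. H8 moves from C8 to C1, and H3 moves from O3 to N9. H8-C8 and O3-H3 break, and H8-C1 and H3-N9 form. C8-O3 rises to a double bond, and C1-N9 drops to a single bond.

From these structures one would expect the difluoromethyl group on C8 to ease the hand-over of H3 to N9 and to make C8 a poorer source of hydride. The forecaster reasoned that the proton transfer would be the easy part and the hydride transfer the hard part. It concluded that H3-N9 would change before H8-C1. The forecaster inferred that a poor hydride source would raise the barrier. The forecaster thought the fluorines would destabilise the aldehyde, so the transition state should be central. It reasoned that both hydrogens would cross one saddle with no intermediate, so the path should run in one stage.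

For the path itself, unless the sentence names something else, read every energy as electronic energy at B3LYP-D3(BJ)/def2-SVP in the gas phase and every barrier as measured from the complex of the two partners. Bond orders are Wiberg bond orders in the IAO basis. Consider H3-N9 and H8-C1 near the start of the stretch: at 4% of the stretch of the path in which the bonds change, the electronic energy at B3LYP-D3(BJ)/def2-SVP in the gas phase is 17.9 kcal/mol above the complex of the two partners, with H8-C1 at 1.86 Å (bond order 0.05), H3-N9 at 1.55 Å (0.19), H8-C8 at 1.10 Å (0.87), O3-H3 at 1.00 Å (0.69).

Where does the transition state lie? The transition state is reached at 44% of the stretch of the path in which the bonds change. The blind forecast that the transition state would be central holds: the four forming and breaking bonds have made 59% of their change in bond order at the transition state, on average: by that measure (under 40% early, over 60% late) it is central; where it lies on the way, in per cent of the stretch, is another measure.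

How high is that saddle point? The calculation gives a 39.8 kcal/mol barrier in electronic energy above the complex of the two partners at ωB97M-V/def2-TZVP//B3LYP-D3(BJ)/def2-SVP in the gas phase. On the path itself the figure is a 34.6 kcal/mol barrier in electronic energy above the complex of the two partners at B3LYP-D3(BJ)/def2-SVP in the gas phase. The blind forecast of 40.0 kcal/mol for the barrier in electronic energy above the complex of the two partners at B3LYP-D3(BJ)/def2-SVP in the gas phase lies 5.4 kcal/mol over the calculated value.

In which sequence do the bonds to H3 and H8 change? The blind forecast that H3-N9 would change before H8-C1 along the path holds: along the path H3-N9 changes before H8-C1. H3-N9 has made half of its change by 27% of the stretch of the path in which the bonds change, and H8-C1 has made half of its change by 50% of that stretch. For the two bonds that break, along the path O3-H3 changes before H8-C8. As for the form of the path, the blind forecast that the path would run in one stage holds: along the path the bonds change in one stage.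

Turning to H8-C1 and H8-C8, at 100% of the stretch of the path in which the bonds change, the electronic energy at B3LYP-D3(BJ)/def2-SVP in the gas phase is 20.0 kcal/mol above the complex of the two partners, with H8-C1 at 1.13 Å (bond order 0.86), H3-N9 at 1.02 Å (0.87), H8-C8 at 2.03 Å (0.05), O3-H3 at 1.92 Å (0.04). The path goes on beyond the point at 100% of that stretch: the energy there is still 7.3 kcal/mol above the minimum at the product end of the path. The whole step has a reaction energy that comes to 12.7 kcal/mol in electronic energy between the minima at the two ends of the path at B3LYP-D3(BJ)/def2-SVP in the gas phase.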